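In `COC[N:2]=[N+:1]=[N-:5].COC(=O)[C:7]#[N:9]>>COC[n:2]1[n:1][n:5][n:9][c:7]1C(=O)OC`, a methoxymethyl group sits on N2, the nitrogen that carries the substituent in the azide chain N2, N1, N5, and the terminal N5 bears no further group. On the other partner, a methyl ester group sits on C7, the carbon of the cyano group, and N9 is the terminal nitrogen of that group. Two bonds form, N2-C7 and N5-N9. The product carries a five-membered ring of four nitrogen atoms and one carbon atom, with the methoxymethyl group on one ring nitrogen and the ester group on the adjacent ring carbon. The step drawn here, read from left to right, is a 1,3-dipolar cycloaddition of an organic azide to a cyano group.

The drawing leaves open the height of the climb to the saddle point that links these structures. How high is that barrier? Is there one number for it, or several, each correct in its own terms? Which kind of energy is being quoted, and from which starting point is it counted?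

The setting, unless another is named: electronic energy, ωB97M-V/def2-TZVP//B3LYP-D3(BJ)/def2-SVP, the gas phase, with a barrier measured from the separated molecules. In these terms the step has a barrier that comes to 19.4 kcal/mol above the separated molecules, in electronic energy at ωB97M-V/def2-TZVP//B3LYP-D3(BJ)/def2-SVP in the gas phase. The zero-point correction leads to a barrier that comes to 20.3 kcal/mol above the separated molecules, in electronic energy with zero-point energy at ωB97M-V/def2-TZVP//B3LYP-D3(BJ)/def2-SVP in the gas phase. Enthalpy comes next, with a barrier that comes to 19.8 kcal/mol above the separated molecules, in enthalpy at ωB97M-V/def2-TZVP//B3LYP-D3(BJ)/def2-SVP in the gas phase.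

The free energy of activation is the free energy of the saddle point minus that of the starting state, the quantity that enters the rate of a step. For this saddle point the calculation arrives at a barrier that comes to 32.5 kcal/mol above the separated molecules, in free energy (harmonic, 1 atm) at ωB97M-V/def2-TZVP//B3LYP-D3(BJ)/def2-SVP in the gas phase. Treating the low modes after Grimme brings a barrier that comes to 33.6 kcal/mol above the separated molecules, in free energy (low modes after Grimme, 1 atm) at ωB97M-V/def2-TZVP//B3LYP-D3(BJ)/def2-SVP in the gas phase. A change of standard state leaves the harmonic treatment with a barrier that comes to 30.6 kcal/mol above the separated molecules, in free energy (harmonic, 1 M) at ωB97M-V/def2-TZVP//B3LYP-D3(BJ)/def2-SVP in the gas phase and the low-mode treatment with a barrier that comes to 31.7 kcal/mol above the separated molecules, in free energy (low modes after Grimme, 1 M) at ωB97M-V/def2-TZVP//B3LYP-D3(BJ)/def2-SVP in the gas phase.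

All of these values start from the separated molecules. Two partners offer a second starting point, the complex that they form. Taken from that complex, the step shows a barrier that comes to 25.8 kcal/mol above the complex of the two partners, in electronic energy at ωB97M-V/def2-TZVP//B3LYP-D3(BJ)/def2-SVP in the gas phase. For free energy with low modes after Grimme at the molar standard state, the count from the complex comes out as a barrier that comes to 27.1 kcal/mol above the complex of the two partners, in free energy (low modes after Grimme, 1 M) at ωB97M-V/def2-TZVP//B3LYP-D3(BJ)/def2-SVP in the gas phase.

How far apart do the two zeros lie? Counted from the complex of the two partners the barrier in electronic energy at B3LYP-D3(BJ)/def2-SVP in the gas phase is 8.6 kcal/mol higher than counted from the separated molecules. The depth of the complex is no sharp number here: in a double-zeta basis close partners borrow each other's basis functions, and that lowers both the complex and the transition state by a few kcal/mol against the separated molecules.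

Where does the step lead? The step has a reaction energy that comes to -28.5 kcal/mol between the minima at the two ends of the path, in electronic energy at B3LYP-D3(BJ)/def2-SVP in the gas phase. The path shows a reaction energy that comes to -31.7 kcal/mol between the minima at the two ends of the path, in electronic energy at ωB97M-V/def2-TZVP//B3LYP-D3(BJ)/def2-SVP in the gas phase.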